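Question: how high is the barrier of the step `C[C:6](C)=[S+:9][O-:2].C[C:4]#[C:3]c1ccc(Cl)cc1>>C[C:6]1(C)[S:9][O:2][C:4](C)=[C:3]1c1ccc(Cl)cc1`, and what does a change of level do to that number?

Answer: Two bonds have to be made, C6-C3 and O2-C4, and the drawing shows no bond that breaks. C6-S9 drops to a single bond, and C3-C4, drawn as a triple bond on the left, stands as a double bond on the right. In the first reactant S9 lies between C6 and O2, S9 carries the positive formal charge and O2 the negative one, and C6 bears two methyl groups. In the second reactant C3 bears the chlorophenyl group and C4 a methyl group. C6 bonds to the carbon with the ring substituent and O2 to the carbon with the methyl group, so C6, S9, O2, C4 and C3 close a five-membered ring in which the formal charges are gone. The step drawn here, read from left to right, is a 1,3-dipolar cycloaddition of a sulfine (a thiocarbonyl oxide) to an alkyne.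

The saddle point and the minima on both sides were optimised at B3LYP-D3(BJ)/def2-SVP. M06-2X/6-311+G(d,p) and PBE0-D3(BJ)/def2-SVP enter as single points on those geometries. At the saddle point the reacting atoms C6, S9, O2, C4 and C3 form a ring of five atoms. Two questions are open. What does going to each single-point level do to the barrier? And how high is the barrier at each level?

The level is B3LYP-D3(BJ)/def2-SVP in the gas phase and the energies are given in electronic energy, unless something else is named; a barrier is counted from the separated molecules. Taking the levels one at a time, in electronic energy in the gas phase, the change from B3LYP-D3(BJ)/def2-SVP to M06-2X/6-311+G(d,p)//B3LYP-D3(BJ)/def2-SVP raises the barrier, counted from the separated molecules, by 4.6 kcal/mol. For the other single point, in electronic energy in the gas phase, the change from B3LYP-D3(BJ)/def2-SVP to PBE0-D3(BJ)/def2-SVP//B3LYP-D3(BJ)/def2-SVP moves the barrier, counted from the separated molecules, by 0.3 kcal/mol, which counts as about the same. As for the barriers themselves, on the geometries optimised at B3LYP-D3(BJ)/def2-SVP, the saddle point's and those of the minima on both sides, the barrier in electronic energy above the separated molecules in the gas phase comes to 12.7 kcal/mol at B3LYP-D3(BJ)/def2-SVP, 17.3 kcal/mol at M06-2X/6-311+G(d,p) and 12.4 kcal/mol at PBE0-D3(BJ)/def2-SVP.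

One further question concerns the whole step: how far apart do the two sides of the equation lie at each level? The calculation at the geometry's own level gives a reaction energy of -55.7 kcal/mol in electronic energy between the separate, relaxed molecules of the two sides at B3LYP-D3(BJ)/def2-SVP in the gas phase. The first single point yields a reaction energy of -55.9 kcal/mol in electronic energy between the separate, relaxed molecules of the two sides at M06-2X/6-311+G(d,p)//B3LYP-D3(BJ)/def2-SVP in the gas phase. The second single point yields a reaction energy of -62.5 kcal/mol in electronic energy between the separate, relaxed molecules of the two sides at PBE0-D3(BJ)/def2-SVP//B3LYP-D3(BJ)/def2-SVP in the gas phase. Outside that comparison, ωB97M-V/def2-TZVP, which benchmarks usually find more accurate, gives this step a barrier of 23.0 kcal/mol and a reaction energy of -46.8 kcal/mol on the same geometries.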